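Look at the two molecules as they are drawn, `[H]/[N:1]=[NH+:8]/[CH-:2]O` and `C[C:4](C)=[CH2:7]`. Which groups sit on the reacting atoms? In the three-atom partner, C2 carries a hydroxyl group and a formal negative charge. Its neighbour N8 carries a hydrogen and a formal positive charge, and N1 at the other end carries a hydrogen. In the alkene, C4 bears two methyl groups, while C7 is a plain methylene end.

What has to happen to reach `C[C:4]1(C)[NH:1][NH:8][CH:2](O)[CH2:7]1`? Two new bonds are needed. C2-C7 forms, joining the hydroxyl-bearing carbon to the methylene end. C4-N1 forms, joining the dimethyl-bearing carbon to the terminal nitrogen. The double bonds C4-C7 and N1-N8 each drop to a single bond. At the saddle point the reacting atoms form a ring of five atoms.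

Now you can ask the questions of this lecture. How high is the barrier of this step? And how much does that number move when the same optimised structures are handed to another level? You need a convention before any energy appears: the level is B3LYP-D3(BJ)/def2-SVP in the gas phase and the energies are given in electronic energy, unless something else is named; a barrier is counted from the separated molecules.

Start with the geometry's own level, where the calculation gives a barrier in electronic energy above the separated molecules at B3LYP-D3(BJ)/def2-SVP in the gas phase that comes to 0.4 kcal/mol. Next, as a single point, the calculation gives a barrier in electronic energy above the separated molecules at B3LYP/def2-SVP//B3LYP-D3(BJ)/def2-SVP in the gas phase that comes to 7.6 kcal/mol. For the third level the calculation gives a barrier in electronic energy above the separated molecules at ωB97M-V/def2-TZVP//B3LYP-D3(BJ)/def2-SVP in the gas phase that comes to 4.8 kcal/mol.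

What are the shifts, then, taken in the same order of levels? According to the calculation, set against B3LYP-D3(BJ)/def2-SVP, B3LYP/def2-SVP//B3LYP-D3(BJ)/def2-SVP raises the barrier, counted from the separated molecules, by 7.2 kcal/mol, both in electronic energy in the gas phase. And for the remaining level, set against B3LYP-D3(BJ)/def2-SVP, ωB97M-V/def2-TZVP//B3LYP-D3(BJ)/def2-SVP raises the barrier, counted from the separated molecules, by 4.4 kcal/mol, both in electronic energy in the gas phase.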